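`c1ccc(C/[CH:6]=[CH:7]\[CH2:9][O:3][CH:8]=[CH2:5])cc1`

The bond to make is C5-C6 and the bond to break is O3-C9, and both happen in the same step. The starting material is `[CH2:5]=[CH:8][O:3][CH2:9]/[CH:7]=[CH:6]\Cc1ccccc1`, an ether with two different carbon arms on O3. One arm is a plain vinyl group: O3 sits on C8, which carries one hydrogen and is double-bonded to C5, a methylene end with no substituent. The other arm begins at the methylene carbon C9, which is joined to C7, and C7 is joined to C6 by a cis double bond. C7 and C6 each carry one hydrogen, and C6 also carries a benzyl group, a methylene with a phenyl ring on it. That benzyl group is the one substituent on the reacting atoms. Read along the chain, C5, C8, O3, C9, C7 and C6 are six atoms in a row, and the atoms at its two ends are the pair that bond to each other. At the transition state they form a ring of six atoms, a chair in the calculation.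

Around that ring the other bonds shift. C8-O3 rises to a double bond, and C9-C7 rises to a double bond. C5-C8 drops to a single bond, and C7-C6 drops to a single bond. The product is `[CH2:9]=[CH:7][C@H:6]([CH2:5][CH:8]=[O:3])Cc1ccccc1`, an open chain with no ether oxygen left: O3 is now the oxygen of an aldehyde at C8. C6 has become a branch point. It holds one hydrogen and three carbon groups: the benzyl group it started with, unchanged; the methylene C5, which carries the aldehyde carbon C8; and a vinyl group made of C7 and C9, with C9 as the methylene end. With four different groups on it, C6 is a stereocentre, and the product is drawn as one of its two mirror forms. The starting material has no stereocentre.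

This reaction's class has a card, which rests on 51 reactions of our own computing; each is, as drawn, a Claisen-type [3,3]-sigmatropic rearrangement of an allyl vinyl or allyl aryl ether, sulfide or amine, and has a path that joins its two ends; all of them are computed here along the path that passes through a chair-shaped saddle point, start from a 6-substituted allyl vinyl ether, and vary in the (Z) group on the end carbon of the allyl part. At ωB97M-V/def2-TZVP//B3LYP-D3(BJ)/def2-SVP in the gas phase, all energies are electronic; a barrier counts from the minimum at the reactant end of the path. Eight of ten barriers of the card lie between 31.1 kcal/mol and 34.0 kcal/mol; the median is 32.1 kcal/mol. With each member left out in turn, the median of the others misses its barrier by 1.0 kcal/mol on the mean and comes within two kcal/mol for 96% of them. Left out in its turn, this reaction is given 32.2 kcal/mol. Computed for this reaction itself, the barrier is 31.3 kcal/mol. Among the card's barriers this one lies inside the span that holds eight of ten. The estimate missed by 0.9 kcal/mol, too high; that is about as large as the card's mean error of 1.0 kcal/mol. At the saddle point, C5-C6 measures 2.35 Å to 2.44 Å in eight of ten of the card's reactions, 2.40 Å by the card's estimate and 2.39 Å in the calculation; O3-C9 measures 1.90 Å to 2.01 Å in eight of ten of the card's reactions, 1.96 Å by the card's estimate and 1.93 Å in the calculation. By how far its bonds have changed, this is a central transition state.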